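`CC(=O)OCC/[C:1]([CH2:8]COC(C)=O)=[O+:7]/[O-:3]>>CC(=O)OCC/[C:1](=[CH:8]/COC(C)=O)[O:7][OH:3]`

`FC/[C:1](=[O+:7]/[O-:3])[CH2:8]F>>FC/[C:1]([O:7][OH:3])=[CH:8]/F`

Each of the two reactions drawn here, read from left to right, is a 1,4-shift of a hydrogen from the syn alkyl group of a carbonyl oxide to its end oxygen.

The change between the two structures is the group on both C8 and the other carbon bonded to C1: an acetoxymethyl group in the acetoxymethyl member and a fluorine atom in the fluoro member. Both molecules are carbonyl oxides. C1 is double-bonded to O7, which carries the formal positive charge, and O7 is joined to O3, which carries the formal negative charge. C1 has two carbon arms. The reacting arm is C8, which bears H8, a second hydrogen and the varied group. The other arm takes no part in the bond changes: it is a methylene bearing a second acetoxymethyl group in the acetoxymethyl member and a fluorine atom in the fluoro member.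

In both members, H8-O3 forms and H8-C8 breaks. As drawn, C8-C1 rises to a double bond and C1-O7 drops to a single bond. The varied group therefore stands directly on a reacting atom, C8, the carbon of the breaking bond. In the acetoxymethyl member its methylene carbon is bonded to C8, and the ester oxygen is attached to that methylene. In the fluoro member the fluorine itself is bonded to C8. Each product is a vinyl hydroperoxide with no formal charges: O7 stands on C1, O3 on O7 and the former H8 on O3, while C8 keeps its second hydrogen and its group.

The numbers compared are electronic energies at B3LYP-D3(BJ)/def2-SVP; one set of geometries, from the gas phase, serves both media; two barriers that lie 1.0 kcal/mol or less apart count as too close to call; both members' barriers are counted from the reactant at its lowest located minimum.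

In the gas phase, the acetoxymethyl member has a barrier of 17.3 kcal/mol and the fluoro member one of 27.9 kcal/mol; the gap is 10.6 kcal/mol, and the lower barrier is the acetoxymethyl member's.

The acetoxymethyl member's barrier stands at 19.5 kcal/mol and the fluoro member's at 28.6 kcal/mol in a conductor-like polarizable continuum model of acetonitrile; between the two lies a gap of 9.1 kcal/mol, the acetoxymethyl member being the lower.

From the gas phase to the conductor-like model of acetonitrile the acetoxymethyl member's barrier moves by +2.2 kcal/mol and the fluoro member's by +0.7 kcal/mol; with its sign, as the fluoro member's barrier less the acetoxymethyl member's, the gap reads +10.6 kcal/mol and then +9.1 kcal/mol: a move of 1.5 kcal/mol.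

With 82 pairs of 38 reactions of this class counted, 2.2 kcal/mol is the median size of a barrier's move and 0.9 kcal/mol that of a gap's; eight of ten gaps move by 1.9 kcal/mol or less; 54 of the pairs have a gap that is called in the gas phase: in the conductor-like model of acetonitrile the order is kept in 46 of these, turned round in 1 and too close to call in 7; this pair is among those counted.

Turning to a further pair of the class, take the gap in the gas phase as the estimate of the gap in the conductor-like model of acetonitrile, usually to within 1.9 kcal/mol; a single barrier is another matter: its median move, 2.2 kcal/mol, is at least twice the gap's, 0.9 kcal/mol; how true the continuum model is lies outside these numbers.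

This pair's own move of the gap, 1.5 kcal/mol, lies within the 1.9 kcal/mol that covers eight cases of ten; the acetoxymethyl member has the lower barrier in the gas phase and in the conductor-like model of acetonitrile alike: the order holds.

How often such an estimate holds was counted on some computed cases of the class; for further cases it may hold less often.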